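The forecaster could see the drawn structures and which bonds change, and it could see no number from the calculation. The step before it was `C1CC1[C@H](n1c[c:9]([Cl:1])nc(c1=O)Nc1ccc(cc1C)C)CC.C1C[NH:2]CC1>>C1CCC[NH+:2]1[c:9]1cn([C@H](CC)C2CC2)c(=O)c(Nc2c(cc(cc2)C)C)n1.[Cl-:1]`.

As drawn, the step is an attack by a neutral amine on a chlorine-bearing heteroaryl carbon.

What do the structures show? Ring carbon C9 of the substrate bears Cl1, and N2 belongs to the five-membered ring of the pyrrolidine. In the product N2 is bonded to C9 and carries a hydrogen and a positive charge, while chloride stands apart as an ion. C9-N2 forms and C9-Cl1 breaks.

What would a reader of these structures make of the barrier? The forecaster reasoned that two neutral partners had to generate separated charges, with no base to remove the proton from nitrogen. That separation was thought to be intrinsically costly. The forecaster judged the ring a poor electrophile. It reasoned that the amino group on the ring would add electron density. It argued that addition at C9 would push negative charge mainly onto the neighbouring ring carbon. Only the attraction between the departing chloride and the developing ammonium hydrogen would offer relief. The forecaster concluded that these factors would set the height of the barrier.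

What should the two bonds look like at the saddle point? The forecaster expected the forming C9-N2 bond to be nearly developed. The forecaster reasoned that C9-Cl1 should be substantially stretched because charge had to build on chlorine before the system gained much.

How high is the barrier?

The origin of both geometries and energies is OrbMol v2 (a neural network potential). Counting starts at the complex of the two partners, in gas-phase free energy (298 K and 1 atm, low modes after Grimme), except where stated. The calculation comes to a barrier of 37.6 kcal/mol. The blind forecast of 41.0 kcal/mol for the barrier turned out 3.4 kcal/mol too high. For the step as a whole it reports a reaction energy of -21.0 kcal/mol from the first minimum to the last, with the products still together as an ion pair. One starting conformer stands behind the barrier.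

Now the two bonds. Bond orders (Wiberg) and charges are from GFN2-xTB.

How long is C9-N2, the bond that forms? In the product the computation shows C9-N2 measuring 1.45 Å at the product end of the path. The optimised saddle point has C9-N2 measuring 1.76 Å in the transition state. The forecast of 1.65 Å for C9-N2 turned out 0.11 Å too short. That structure also carries C9-N2 with a bond order of 0.55.

And C9-Cl1, the bond that breaks? The reactant shows C9-Cl1 measuring 1.73 Å in the path's first minimum. The saddle point shows C9-Cl1 with a bond order of 0.65 in the transition structure and a C9-Cl1 distance of 2.00 Å at the saddle. The forecast of 2.40 Å for C9-Cl1 turned out 0.40 Å too long. The potential was built to copy ωB97M-V/def2-TZVPD. The energy of the saddle point was lowered by three tenths of a kcal/mol, a shift fitted to DFT on like steps.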